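`C/[N:7]=[C:2](\c1ccc(C(=O)C(F)(F)F)cc1)[N:6]=[N+:8]=[N-:9]`

Which bonds have to be made and broken here, and does N7-N9 stand among them? Read the step as drawn: `C/[N:7]=[C:2](\c1ccc(C(=O)C(F)(F)F)cc1)[N:6]=[N+:8]=[N-:9]>>C[n:7]1[c:2](-c2ccc(C(=O)C(F)(F)F)cc2)[n:6][n:8][n:9]1`. As drawn, from left to right, this step is an azide-tetrazole ring closure.

Start on the left, where you have a single molecule. Look at C2: it carries a benzene ring, a double bond to N7 and a single bond to N6. N7 bears a methyl group. N6 begins an azide chain of three nitrogens, N6, N8 and N9, drawn with a plus charge on N8 and a minus charge on N9. The benzene ring has a trifluoroacetyl group at the para position, counted from its bond to C2.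

What stands on the right? Again a single molecule, a tetrazole, with a five-membered ring of one carbon and four nitrogens, and with no formal charges. In what sequence do the ring atoms stand? N7, C2, N6, N8, N9, with N9 bonded to N7.

What is new, then? N7-N9 forms, and this new bond closes the ring. What is gone? As drawn, no bond breaks and no atom loses a partner. Place the double bonds in the ring and you see that N7-C2 drops to a single bond, while C2-N6 rises to a double bond. N7 now has three partners: the methyl carbon, C2 and N9. N9, the end of the chain with one partner on the left, has two on the right.

Each reaction energy is taken between the reactant and the product, each at its lowest located minimum; electronic energies in the gas phase are used throughout; one set of geometries, optimised at B3LYP-D3(BJ)/def2-SVP, serves both levels. This step's reaction energy is -20.3 kcal/mol at M06-2X/def2-TZVP and -22.9 kcal/mol at ωB97M-V/def2-TZVP, a shift of -2.6 kcal/mol. Among the 401 steps counted for this class, the shift has its median at -2.4 kcal/mol; -2.9 kcal/mol to -2.2 kcal/mol holds eight of ten; this step, one of those counted, lies inside that span. On a further step of the class, the estimate of the reaction energy at ωB97M-V/def2-TZVP is the value at M06-2X/def2-TZVP less 2.4 kcal/mol, with a margin of 0.5 kcal/mol (how far the span above reaches from its median); what the margin covers is the shift's spread among the counted steps, not the error of either level. Worked on this step, -20.3 kcal/mol less 2.4 kcal/mol makes -22.7 kcal/mol, against -22.9 kcal/mol at ωB97M-V/def2-TZVP; 0.2 kcal/mol apart, inside the margin.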